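Start with the drawing, and with the groups that sit on the atoms that react: `CC(C)Oc1ccc[c:8](-[c:7]2[n:3][o:2][c:6](=O)[o:5]2)c1>>CC(C)Oc1ccc[c:8]([N:3]=[C:7]=[O:5])c1.O=[C:6]=[O:2]`. As drawn, from left to right, this step is a loss of carbon dioxide from a dioxazolone to an isocyanate (the Lossen type).

What do you see on the left? One molecule, `CC(C)Oc1ccc[c:8](-[c:7]2[n:3][o:2][c:6](=O)[o:5]2)c1`: a benzene ring carrying two groups. One is an isopropoxy group, joined through its oxygen to a ring carbon. The other is the dioxazolone, joined through C7 to the ring carbon C8. Where do these two groups stand on the benzene ring? Meta to each other: a single ring carbon with its hydrogen lies between C8 and the carbon that bears the isopropoxy oxygen. Both ring neighbours of C8 carry hydrogen.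

Now the five-membered ring. Walk round it: C7, N3, O2, C6, O5, and back to C7. C7 bears the benzene ring and has N3 and O5 as neighbours in the ring. N3 bears no substituent; it is bonded to C7 and O2 alone. C6 sits between the two ring oxygens, O2 and O5, and bears a carbonyl oxygen outside the ring.

Which bonds change? Three break: C8-C7, N3-O2 and C6-O5. One forms: C8-N3. Two of the broken bonds lie in the ring, and their loss leaves two fragments: N3, C7 and O5 on one side, O2 and C6 with its carbonyl oxygen on the other. C7-O5 rises to a double bond, and O2-C6 rises to a double bond.

What is new on the right? In `CC(C)Oc1ccc[c:8]([N:3]=[C:7]=[O:5])c1`, C8 bears N3 where it bore C7, and C7 bears just N3 and O5. Beside it stands `O=[C:6]=[O:2]`, with C6 doubly bonded to O2 and to the carbonyl oxygen.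

Counted from the reactant at its lowest located minimum; in this class one molecule passes through the saddle point; all at B3LYP-D3(BJ)/def2-SVP in the gas phase, the geometries and harmonic frequencies too. Zero-point energy is what a molecule's vibrations keep at absolute zero; a barrier takes in its change from starting point to saddle point. A correction of -3.2 kcal/mol leads from 42.1 kcal/mol in electronic energy to 38.9 kcal/mol with zero-point energy. Over 233 counted reactions of the class: a median of -3.2 kcal/mol, -3.3 kcal/mol to -3.0 kcal/mol for four in five. A margin of 0.2 kcal/mol around the electronic barrier less 3.2 kcal/mol took in at least four in five of these reactions: keep it for a further reaction. Here: 38.9 kcal/mol with the median correction, 38.9 kcal/mol by the calculation: 0.0 kcal/mol apart, inside the margin.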